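`c1ccc([N+:8](=[CH2:6])[O-:9])cc1.C[C:5]#[CH:3]`

What does one group on N8, phenyl in place of ethyl, do to the addition of `C#CC` across its partner? Before any figure, the drawings have to be read. The phenyl member is `c1ccc([N+:8](=[CH2:6])[O-:9])cc1.C[C:5]#[CH:3]>>C[C:5]1=[CH:3][CH2:6][N:8](c2ccccc2)[O:9]1`, and the ethyl member, `CC[N+:8](=[CH2:6])[O-:9].C[C:5]#[CH:3]>>CC[N:8]1[CH2:6][CH:3]=[C:5](C)[O:9]1`, differs in the group on N8 alone. In `[CH2:6]=[N+:8]([O-:9])c1ccccc1` and in `[CH2:6]=[N+:8]([O-:9])CC` alike, N8 carries the formal positive charge and O9 the formal negative one, and a double bond joins C6 to N8. Two bonds form: C6-C3 and O9-C5. C6-N8 drops to a single bond, and the triple bond C3-C5 ends as a double bond. N8, C6, C3, C5 and O9 then make up a ring of five atoms, in `CC1=CCN(c2ccccc2)O1` and in `CCN1CC=C(C)O1`.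

Where does the varied group sit relative to all this? It stands on N8, an atom that keeps its neighbours and takes neither of the new bonds, directly next to C6 and O9, the two atoms that do. Three things are open. Does the barrier respond to this group at all, and in which direction? Where does each step end? Do the two forming bonds look alike in the two transition states?

What follows is electronic energy at ωB97M-V/def2-TZVP on geometries from B3LYP-D3(BJ)/def2-SVP in the gas phase wherever nothing else is named, with each barrier counted from the separated molecules. The first question goes to the barrier itself, and in the calculation from the ethyl member to the phenyl member the barrier in electronic energy above the separated molecules at ωB97M-V/def2-TZVP//B3LYP-D3(BJ)/def2-SVP in the gas phase goes down by 3.4 kcal/mol, from 13.7 kcal/mol to 10.3 kcal/mol. A sceptic asks for a second method. What does the method behind the geometries say of the same pair? The barrier in electronic energy above the separated molecules at B3LYP-D3(BJ)/def2-SVP in the gas phase for the phenyl member, 5.3 kcal/mol, is lower than that for the ethyl member, 8.8 kcal/mol.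

That leaves the transition states, which have to be examined bond by bond. How far have the forming bonds come in each? By bond order is meant the Wiberg bond order in the IAO basis, at B3LYP-D3(BJ)/def2-SVP. The transition state is early in both members, and the two members are about the same in the mean share of their change in bond order that the two forming bonds have made and the synchronicity, all at the transition state.

Before the lengths, the far end of the path needs a look. For the two ring products, the reaction energy in electronic energy between the separate, relaxed molecules of the two sides at ωB97M-V/def2-TZVP//B3LYP-D3(BJ)/def2-SVP in the gas phase for the ethyl member, -51.5 kcal/mol, is higher than that for the phenyl member, -54.5 kcal/mol.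

Length remains to be examined, one forming bond at a time. O9 stands next to N8, the atom that carries the group, and the question goes to O9-C5. O9-C5 at the transition state of the phenyl member, 2.25 Å, is longer than that bond at the transition state of the ethyl member, 2.18 Å. C6 stands on the other side of N8, and the same question goes to C6-C3. C6-C3 at the transition state of the ethyl member, 2.14 Å, is shorter than that bond at the transition state of the phenyl member, 2.19 Å.

Does the O9-C5 distance go along with the barrier in this pair?

In this pair the lower barrier in electronic energy above the separated molecules at ωB97M-V/def2-TZVP//B3LYP-D3(BJ)/def2-SVP in the gas phase goes with the longer O9-C5 distance at the transition state.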